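`COC[S:3]C.C[C:5](=[O:4])[O:2][OH:8]`

Two groups sit on the sulfur S3 in this step, a methyl group and a methoxymethyl group: `COC[S:3]C.C[C:5](=[O:4])[O:2][OH:8]>>COC[S@@:3](C)=[O:8].C[C:5]([OH:4])=[O:2]`. The step drawn here, read from left to right, is an oxidation of a sulfide or thiophene at sulfur by a peracid.

The sulfide is methoxymethyl methyl sulfide, an open chain in which S3 bears two carbons and neither oxygen nor hydrogen. On one side of S3 stands a plain methyl group. On the other stands a methylene carbon carrying a methoxy group, so an ether oxygen lies two bonds from the sulfur. The partner is peracetic acid, also an open chain. Its reacting end runs from H8 on O8, through O8 on O2, to O2 on C5. C5 also carries a methyl group and a double bond to O4, and O4 bears no hydrogen.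

Six bonds change in this one step as drawn. S3-O8 forms. O8-O2 breaks, so O8 leaves the peracid and passes to the sulfur. O8-H8 breaks too, and H8-O4 forms, which moves the hydrogen from O8 onto O4, the carbonyl oxygen of the peracid. C5-O4 drops to a single bond, and O2-C5 rises to a double bond, so the two oxygens on C5 trade roles. No bond of the methoxymethyl group or of either methyl group takes part.

What is new on the sulfur side is the S3-O8 bond, drawn as a double bond: S3 now bears O8 as well as its two carbon groups, and it is drawn with a defined handedness. The other product is acetic acid, with the former H8 on O4 and O2 as its carbonyl oxygen.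

Gas phase, electronic energies, barriers from the separated molecules; the geometries come from B3LYP-D3(BJ)/def2-SVP. This step's barrier reads 5.7 kcal/mol at B3LYP-D3(BJ)/def2-SVP and 6.3 kcal/mol at B3LYP-D3(BJ)/def2-TZVP, a move by +0.6 kcal/mol. For that change the class's median is +0.6 kcal/mol over 56 steps computed alike; eight of ten lie between -0.8 kcal/mol and +2.1 kcal/mol; this step lies inside that span. The barrier at B3LYP-D3(BJ)/def2-SVP with the class's median added came within 1.5 kcal/mol of the barrier at B3LYP-D3(BJ)/def2-TZVP in eight of ten or more of these steps: allow for as much on a next step of the class. Tried on this step: 6.3 kcal/mol expected, 6.3 kcal/mol found at B3LYP-D3(BJ)/def2-TZVP: off by 0.0 kcal/mol, inside the allowance.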